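`CS(=O)(=O)[C:9]([CH:3]=[CH2:7])=[CH2:1].c1cc(C[CH:2]=[O:6])co1`

Notes to self. The methanesulfonyl group sits on C9, an internal carbon of the diene. C9 carries the methylene end C1 through a double bond and is joined to C3, which carries the other methylene end, C7. On the aldehyde, C2 holds the carbonyl oxygen O6 and a methylene link to a furan ring.

The step as drawn: `CS(=O)(=O)[C:9]([CH:3]=[CH2:7])=[CH2:1].c1cc(C[CH:2]=[O:6])co1>>CS(=O)(=O)[C:9]1=[CH:3][CH2:7][O:6][C@@H:2](Cc2ccoc2)[CH2:1]1`.

The step drawn here, read from left to right, is a hetero-Diels-Alder reaction of a diene with a heterodienophile.

Two bonds form: C1-C2 and C7-O6. C2-O6 drops to a single bond, as do C1-C9 and C3-C7, while C9-C3 rises to a double bond. The product ring has six atoms: C1, C2, O6, C7, C3 and C9.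

How high should the barrier be? The forecaster judged the match between the partners poor. It reasoned that the sulfonyl group pulled density from the diene and that a carbonyl with no acid to activate it made a poor partner for such a diene. It expected a barrier above that for a plain diene and formaldehyde because the aldehyde carried an alkyl substituent and the sulfonyl group stiffened the diene. The forecaster reasoned that trading two pi bonds for two sigma bonds should release energy. It expected less release than from an all-carbon cycloaddition because the carbonyl pi bond was strong and some conjugation was lost.

What follows is electronic energy at ωB97M-V/def2-TZVP on geometries from B3LYP-D3(BJ)/def2-SVP in the gas phase, with each barrier counted from the separated molecules, wherever nothing else is named.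

The calculation gives a barrier of 22.6 kcal/mol at ωB97M-V/def2-TZVP//B3LYP-D3(BJ)/def2-SVP in the gas phase, in electronic energy, above the separated molecules.

The blind forecast of 29.0 kcal/mol for the barrier in electronic energy above the separated molecules at ωB97M-V/def2-TZVP//B3LYP-D3(BJ)/def2-SVP in the gas phase came out 6.4 kcal/mol too high.

Now the kinds of energy, one at a time. Zero-point energy is the vibrational energy that every molecule retains in its lowest vibrational state. Adding it brings a barrier of 24.7 kcal/mol at ωB97M-V/def2-TZVP//B3LYP-D3(BJ)/def2-SVP in the gas phase, in electronic energy with zero-point energy, above the separated molecules. Enthalpy comes next, with a barrier of 23.6 kcal/mol at ωB97M-V/def2-TZVP//B3LYP-D3(BJ)/def2-SVP in the gas phase, in enthalpy, above the separated molecules. Free energy then has a barrier of 39.3 kcal/mol at ωB97M-V/def2-TZVP//B3LYP-D3(BJ)/def2-SVP in the gas phase, in free energy (harmonic, 1 atm), above the separated molecules. Treating the low modes after Grimme gives a barrier of 39.7 kcal/mol at ωB97M-V/def2-TZVP//B3LYP-D3(BJ)/def2-SVP in the gas phase, in free energy (low modes after Grimme, 1 atm), above the separated molecules. The other standard state gives a barrier of 37.4 kcal/mol at ωB97M-V/def2-TZVP//B3LYP-D3(BJ)/def2-SVP in the gas phase, in free energy (harmonic, 1 M), above the separated molecules. With both changes in place, the figure is a barrier of 37.8 kcal/mol at ωB97M-V/def2-TZVP//B3LYP-D3(BJ)/def2-SVP in the gas phase, in free energy (low modes after Grimme, 1 M), above the separated molecules.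

So far every count started from the separated molecules. The other zero is the complex of the two partners. From that complex, the computed figure is a barrier of 28.6 kcal/mol at ωB97M-V/def2-TZVP//B3LYP-D3(BJ)/def2-SVP in the gas phase, in electronic energy, above the complex of the two partners. The same zero carries a barrier of 34.2 kcal/mol at ωB97M-V/def2-TZVP//B3LYP-D3(BJ)/def2-SVP in the gas phase, in free energy (harmonic, 1 M), above the complex of the two partners.

Counted from the complex of the two partners the barrier in electronic energy at B3LYP-D3(BJ)/def2-SVP in the gas phase is 10.0 kcal/mol higher than counted from the separated molecules.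

Keep basis-set superposition in mind: with a double-zeta basis, partners that sit close use each other's basis functions, so the complex and the saddle point both come out a few kcal/mol too low relative to the separated molecules.

Now where the step leads. The path has a reaction energy of -22.5 kcal/mol at B3LYP-D3(BJ)/def2-SVP in the gas phase, in electronic energy, between the minima at the two ends of the path. It also has a reaction energy of -25.9 kcal/mol at ωB97M-V/def2-TZVP//B3LYP-D3(BJ)/def2-SVP in the gas phase, in electronic energy, between the minima at the two ends of the path. The last energy is a reaction energy of -32.1 kcal/mol at ωB97M-V/def2-TZVP//B3LYP-D3(BJ)/def2-SVP in the gas phase, in electronic energy, between the separate, relaxed molecules of the two sides.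

The blind forecast of -17.0 kcal/mol for the reaction energy in electronic energy between the separate, relaxed molecules of the two sides at ωB97M-V/def2-TZVP//B3LYP-D3(BJ)/def2-SVP in the gas phase came out 15.1 kcal/mol too high.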